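`CC(C)(C)/[CH:2]=[N+:7](/C)[O-:9].N#C[C:4]#[C:5]C#N`

The bonds to be made are C2-C4 and O9-C5, and the reaction that calls for them is drawn as `CC(C)(C)/[CH:2]=[N+:7](/C)[O-:9].N#C[C:4]#[C:5]C#N>>CC(C)(C)[C@@H:2]1[N:7](C)[O:9][C:5](C#N)=[C:4]1C#N`. The step drawn here, read from left to right, is a 1,3-dipolar cycloaddition of a nitrone to an alkyne. No bond has to be broken outright. In the nitrone `CC(C)(C)/[CH:2]=[N+:7](/C)[O-:9]`, C2 carries a hydrogen and a tert-butyl group and is double-bonded to N7; N7 bears a methyl group and O9, with a formal positive charge on N7 and a formal negative charge on O9. In the alkyne `N#C[C:4]#[C:5]C#N`, C4 and C5 are joined by a triple bond, and each carries a cyano group. Reading the new links off the drawing, C2 ends up attached to C4 and O9 attached to C5, while N7 stays linked to O9. The product `CC(C)(C)[C@@H:2]1[N:7](C)[O:9][C:5](C#N)=[C:4]1C#N` contains a five-membered ring with one nitrogen and one oxygen side by side. Its ring runs through C2, N7, O9, C5 and C4, and the formal charges of the nitrone are gone. C2-N7 drops to a single bond. C4-C5, a triple bond in the alkyne, is a double bond in the ring, and both cyano groups stay in place. Reading the path takes two conventions. Here the level is B3LYP-D3(BJ)/def2-SVP in the gas phase, the energies are given in electronic energy and a barrier is counted from the complex of the two partners, unless something else is named. For the bonds, charges are IAO charges and bond orders are Wiberg bond orders in the IAO basis. The reaction can now be followed from the reactant end. Where does the transition state lie? 45% of the stretch of the path in which the bonds change lies before the transition state. The atoms to look at there are C2 with C4 and O9 with C5: once 45% of the stretch of the path in which the bonds change lies behind, the electronic energy at B3LYP-D3(BJ)/def2-SVP in the gas phase has come to 11.7 kcal/mol above the complex of the two partners; C2-C4 measures 2.30 Å (bond order 0.27), O9-C5 measures 2.03 Å (0.34). How high is the barrier? The calculation finds an 11.7 kcal/mol barrier at B3LYP-D3(BJ)/def2-SVP in the gas phase, in electronic energy, above the complex of the two partners, and beside it stands a 12.7 kcal/mol barrier at ωB97M-V/def2-TZVP//B3LYP-D3(BJ)/def2-SVP in the gas phase, in electronic energy, above the complex of the two partners. Is the transition state early or late? At the transition state the two forming bonds stand, on average, at 28% of their change in bond order; under 40% counts as early and over 60% as late, so it is early; the per cent of the stretch measures something else, the place on the way. The path has a single stage. Then the eye goes back to C2-C4 and O9-C5: once 75% of the stretch of the path in which the bonds change lies behind, the electronic energy at B3LYP-D3(BJ)/def2-SVP in the gas phase has come to 3.1 kcal/mol below the complex of the two partners; C2-C4 measures 1.90 Å (bond order 0.69), O9-C5 measures 1.65 Å (0.77). The point at 75% of that stretch is not the path's end: its energy stands 38.4 kcal/mol above the minimum at the product end of the path. The calculation gives a -41.5 kcal/mol reaction energy at B3LYP-D3(BJ)/def2-SVP in the gas phase, in electronic energy, between the minima at the two ends of the path.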